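On the left of our board stand two molecules, `[H]/[N:2]=[N:5]\OC` and `[NH3:8]`: a diazene whose nitrogen-nitrogen double bond carries a hydrogen at one end and a methoxy group at the other, and ammonia. The product is `CO[NH:5][NH:2][NH2:8]`, a chain of three nitrogens. N5-H8 forms, N2-N8 forms, N8-H8 breaks. To fix our names, partner A is `[NH3:8]`, which bears H8 and N8, and partner B is `[H]/[N:2]=[N:5]\OC`, which bears N2 and N5. In the calculation, at the reactant end of the path the two partners lie side by side in one complex.

The IAO charges on the named atoms, at B3LYP-D3(BJ)/def2-SVP, in e, each at the reactant end of the path, at the transition state and at the product end: H8 0.25, 0.27, 0.26; N8 -0.67, -0.42, -0.47; N2 -0.25, -0.17, -0.19; N5 0.06, -0.26, -0.15.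

N5 is the nitrogen that holds the methoxy oxygen, and at the transition state N5 is more negative than at the reactant end of the path, by 0.32 e, and than at the product end, by 0.11 e. N8 is the ammonia nitrogen, the atom that parts with H8, and the largest shift toward positive charge among the named atoms on the way to the transition state is N8's: 0.25 e. For ammonia counted with all its hydrogens, partner A as a whole bears a net charge of +0.39 e at the transition state: it has given up that much negative charge to the other partner.

Once more in the order reactant end of the path, transition state, product end, the bonds that change have these Wiberg orders (IAO basis, at B3LYP-D3(BJ)/def2-SVP): N5-H8 0.00, 0.35, 0.89; N2-N8 0.05, 0.81, 1.02; N8-H8 0.91, 0.54, 0.01; N5-N2 2.05, 1.24, 1.09.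

We draw the four reacting atoms N2, N5, H8 and N8 as a ring of four at the transition state. Around that ring, at the transition state N2-N8, which forms, has gone through 79% of its change in bond order, the most among the bonds that form or break, and N5-H8, which forms, through 40%, the least.

The Wiberg orders of an atom's own changing bonds, summed at the reactant end of the path, then at the transition state, then at the product end: N5 (N5-H8 and N5-N2): 2.05, 1.59, 1.98, with its lowest value at the transition state; N8 (N2-N8 and N8-H8): 0.96, 1.35, 1.03, with its highest value at the transition state.

Lowest at the transition state, by 0.10 or more against both ends, in 95, neither lowest nor highest by that much in 5, highest in 0: that is how the sum of the orders of an atom's changing bonds stands in every 100 named atoms, in the steps computed for this set as this one was, that have two or more such bonds and are more negative at the transition state than at either end of the path; N5 is among the 95 with the lowest sum at the transition state.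

For this addition of the ammonia N-H bond across the diazene, the computed climb is a barrier in electronic energy above the separated molecules at ωB97M-V/def2-TZVP//B3LYP-D3(BJ)/def2-SVP in the gas phase that comes to 73.7 kcal/mol.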